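The reactant `C[CH:3]1[O:8][C:2](=O)N[CH2:5]1` is a five-membered ring. C3 carries a methyl group and is bonded to the ring oxygen O8 and to the methylene carbon C5. C2 is a carbonyl carbon that sits between O8 and the ring nitrogen, and that nitrogen is in turn bonded to C5. The products are `C[CH:3]=[O:8]` and `O=[C:2]1N[CH2:5]1`, an aldehyde and a three-membered ring that keeps the carbonyl group and the nitrogen. To get from one side to the other, C2-O8 breaks, C3-C5 breaks, C5-C2 forms, and C3-O8 rises to a double bond. The reacting atoms C2, O8, C3 and C5 make up a ring of four at the transition state.

What would one anticipate from these drawings alone? The forecaster reasoned that a small ring made from a stable carbamate should cost a great deal of energy, so that the transition state should lie toward the products. It expected a very large barrier on the same grounds. The forecaster thought that the bond from the carbonyl carbon to the ring oxygen would stretch at the outset, helped by the nitrogen lone pair, and that this would give an opened stretch of the path. The forecaster expected that the methylene carbon would then move over to the carbonyl carbon. The forecaster argued that bonding to the deficient carbon would stabilise the migrating carbon, so that C5-C2 should be made ahead of the loss of C3-C5. The path was therefore expected to fall into an opening stage and a migration stage.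

Two conventions are needed to follow the path. On the quantities that describe the bonds, the bond orders are of Wiberg's kind, in the IAO basis and the charges are IAO charges. On the energies, what follows is electronic energy at B3LYP-D3(BJ)/def2-SVP in the gas phase wherever nothing else is named, with each barrier counted from the minimum at the reactant end of the path.

The place to look in the middle of the bond-changing stretch is the methylene carbon C5, which stands between its old partner C3 and its new partner C2, while O8 is leaving C2. In the calculation, at 50% of the stretch of the path in which the bonds change the electronic energy at B3LYP-D3(BJ)/def2-SVP in the gas phase is 99.3 kcal/mol above the minimum at the reactant end of the path, with C5-C2 at 2.24 Å (bond order 0.20), C3-C5 at 2.37 Å (0.38), C2-O8 at 2.16 Å (0.23).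

Where on this stretch is the top? According to the calculation, the transition state lies at 62% of the stretch of the path in which the bonds change. On its position: the blind forecast that the transition state would be late holds: judged by how far the bond changes have come, the transition state is late. For the climb itself the calculation gives a barrier of 104.1 kcal/mol in electronic energy above the minimum at the reactant end of the path at B3LYP-D3(BJ)/def2-SVP in the gas phase. A single-point treatment on the same geometries gives a barrier of 108.3 kcal/mol in electronic energy above the minimum at the reactant end of the path at ωB97M-V/def2-TZVP//B3LYP-D3(BJ)/def2-SVP in the gas phase. On the height: the blind forecast of 76.0 kcal/mol for the barrier in electronic energy above the minimum at the reactant end of the path at B3LYP-D3(BJ)/def2-SVP in the gas phase came out 28.1 kcal/mol too low.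

Beyond the top, the point of interest is the closure of the three-membered ring and what remains of the two old bonds. In the calculation, at 75% of the stretch of the path in which the bonds change the electronic energy at B3LYP-D3(BJ)/def2-SVP in the gas phase is 98.3 kcal/mol above the minimum at the reactant end of the path, with C5-C2 at 1.97 Å (bond order 0.47), C3-C5 at 2.58 Å (0.07), C2-O8 at 2.38 Å (0.05).

Do the bonds change as one or in sequence? For the bond being made, C5-C2 is half changed at 75% of the stretch of the path in which the bonds change. For the two bonds being given up, C3-C5 is half changed at 41% of that stretch, and C2-O8 is half changed at 31% of that stretch. Regarding the oxygen departure and the ring closure, along the path C5-C2 lags behind C2-O8. On the two carbon-carbon bonds: the blind forecast that C5-C2 would change before C3-C5 along the path does not hold: along the path C5-C2 lags behind C3-C5. On the division of the path: the forecast that the path would run in two stages does not hold: the path has a single stage.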